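A: On seeing `C[c:10]1[cH:4][n:3]([CH3:5])[cH:2][n:7]1` drawn beside `[CH2-:5][N+:3]1=[CH:2][N:7]=[C:10](C)[CH2:4]1`, the forecaster thought of geometry before anything else. It reasoned that H5 would have to bridge two carbons that both hang on the same nitrogen. The forecaster pictured a ring of four atoms at the transition state, and it judged that the two carbons could not easily point their orbitals at the hydrogen together.

B: Let me read the drawing for myself. In the labelled reaction, `C[c:10]1[n:7][cH:2][n:3]([CH3:5])[cH:4]1>>C[C:10]1=[N:7][CH:2]=[N+:3]([CH2-:5])[CH2:4]1`, C5-H5 breaks and C4-H5 forms. C5 and C4 are each bonded to N3. In the product N3 carries a formal positive charge and C5 a formal negative one. What did the forecaster do with that?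

A: The forecaster argued that the change in bonding would add to the cost. It reasoned that the delocalised five-membered ring of the reactant would be given up, with C4 saturated in the product. It mistakenly thought that nothing in the structure would spread out the negative charge on C5, though the product is an azomethine ylide in which that charge is shared with C2 and C10. From these three costs, as it saw them, the forecaster expected a very high barrier.

B: And the position of the hydrogen?

A: The forecaster reasoned that a product lying high above the reactant should give a transition state that looks like the product. It expected the new bond to C4 to be fairly well formed and the old bond to C5 to be substantially stretched, and it guessed that H5 would sit somewhat closer to C4.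

B: Then the provenance of the numbers, before any of them.

Bond orders (Wiberg, IAO basis) and IAO charges are ours, at B3LYP-D3(BJ)/def2-SVP on the geometries of the data set of Grambow, Pattanaik and Green, as is any energy named at that level. The saddle point and the energies at B97-D3/def2-mSVP are that set's own: electronic energies with zero-point energy in the gas phase, each side as the set optimised it. The set checked that the motion of the imaginary mode fits the bonds that change, and it reports no path followed down from the saddle point.

B: Where does H5 sit at the saddle point?

A: The calculation gives 1.32 Å for C4-H5 and 1.69 Å for C5-H5 at the transition state. For reference it gives C5-H5 measuring 1.10 Å in the reactant, and on the other side C4-H5 measuring 1.10 Å in the product.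

B: And in bond orders?

A: The saddle point shows a bond order of 0.56 for C4-H5 at the transition state and a bond order of 0.37 for C5-H5. On how far each has come: C4-H5 has made 60% of its change in bond order, and C5-H5 has made 63% of its change in bond order. On the pair: C5-H5 and C4-H5 are about equally far along at the transition state, and the calculation gives a synchronicity of 0.98 at the transition state.

B: What about the charge on the carbon that gives up the hydrogen?

A: The calculation gives a charge of -0.28 e on C5 in the reactant, set against a charge of -0.44 e on C5 at the transition state. For the hydrogen itself it gives a charge of 0.16 e on H5.

B: Now the energies. How high is the climb?

A: The calculation gives a barrier above the reactant that comes to 86.7 kcal/mol. Between the two sides it gives a 43.5 kcal/mol reaction energy. For the way back there is a 43.2 kcal/mol reverse barrier above the product.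

B: Then item by item. The forming bond?

A: On C4-H5: the blind forecast of 1.35 Å for C4-H5 at the transition state came out 0.03 Å too long, which counts as a hit.

B: The breaking bond?

A: On C5-H5: the forecast of 1.48 Å for C5-H5 came out 0.21 Å too short.

B: The character of the saddle point?

A: On its position: the blind forecast that the transition state would be late holds: this is a late transition state.

B: And the height?

A: On the barrier: the blind forecast of 80.0 kcal/mol for the barrier came out 6.7 kcal/mol too low.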